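Bonds to make in `CCOC(=O)[C:8]#[N+:4][S-:1].C[C:6](C)=[CH:2]CC#N>>CCOC(=O)[C:8]1=[N:4][S:1][C@@H:2](CC#N)[C:6]1(C)C`: C8-C6 and S1-C2 form, and what gets taken apart is bond order alone, with C8-N4 going from triple to double as drawn and C6-C2 from double to single.

As drawn, from left to right, this step is a 1,3-dipolar cycloaddition of a nitrile sulfide to an alkene.

Now the partners, one at a time. The nitrile sulfide `CCOC(=O)[C:8]#[N+:4][S-:1]` has a chain of three reacting atoms: C8, N4, S1. C8 is triple-bonded to N4. N4 carries the formal plus charge and is bonded to C8 and S1. S1 carries the formal minus charge, is bonded to N4 and has no other neighbour. C8 bears one substituent, an ethyl ester group, attached through its carbonyl carbon.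

The alkene `C[C:6](C)=[CH:2]CC#N` has C6 double-bonded to C2. C6 bears two methyl groups and no hydrogen. C2 bears one hydrogen and a cyanomethyl group, which is a methylene carbon with the cyano group on it. The cyano group therefore stands one carbon away from C2, and it is drawn the same on both sides of the arrow.

The pairing of the ends is worth writing down. C8, with the ester group, joins C6, with the two methyl groups. S1 joins C2, with its hydrogen and its cyanomethyl group.

The product `CCOC(=O)[C:8]1=[N:4][S:1][C@@H:2](CC#N)[C:6]1(C)C` is a five-membered ring. Going round it: S1, N4, C8, C6, C2 and back to S1. It carries no formal charges. C8-N4 is the one double bond in that ring, and the ester group is still on C8. N4 and S1 stay bonded to each other and bear no substituent. C6 has four carbon neighbours: its two methyl groups, C8 and C2. C2 has S1, C6, its hydrogen and the cyanomethyl group, which makes it a stereocentre, drawn with one configuration. Every atom of both partners is found in this one product.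

Counted from the complex of the two partners, the energies are electronic, at B3LYP-D3(BJ)/def2-SVP in the gas phase; how far a bond has come is measured by the share made of its change in Wiberg bond order from end to end of the path. 14.2 kcal/mol is the barrier, -35.2 kcal/mol the reaction energy. At the saddle point C8-C6 measures 2.26 Å (bond order 0.29) and S1-C2 measures 2.72 Å (bond order 0.26). On the mean the two forming bonds have come 28% of their way at the saddle point; the 410 steps of its class computed alike show a median of 27%, eight of ten between 22% and 32%: this step lies inside that span. These steps split at their median reaction energy, -33.6 kcal/mol: the more downhill half has its saddle points at a median of 26%, the other half at 29%: in this class the bonds have come less far at the saddle points of the more downhill steps; this step is of the more downhill half. The 87 classes computed alike, cut in three by their median reaction energies: in the most downhill third (-107.9 kcal/mol to -31.5 kcal/mol) the classes' saddle points lie at a median of 27%, in the middle third at 39%, in the third at the uphill end (-9.5 kcal/mol to +39.7 kcal/mol) at 51%; this step's class, at -33.6 kcal/mol, is of the first third; for related steps textbooks know this direction, the more downhill the earlier the saddle point, as the Hammond postulate. Eight of ten or more of the steps of this step's class keep within 5 points of its median; allow for as much on a next step of the class; less far the more downhill that next step is. On the same geometries the more reliable ωB97M-V/def2-TZVP gives this step a reaction energy of -47.4 kcal/mol. At ωB97M-V/def2-TZVP the median reaction energy for this step's class would be about -44 kcal/mol in place of -33.6 kcal/mol.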